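The question set is how the step `C[CH:9]=[N+:6]=[N-:8].CN(C)[C:3]#[C:1]C>>CN(C)[C:3]1=[C:1](C)[C@@H:9](C)[N:6]=[N:8]1` runs from its reactant end to its product end, and what barrier it meets.

Two bonds have to be made: C9-C1 forms and N8-C3 forms. No bond has to break outright. In `C[CH:9]=[N+:6]=[N-:8]`, C9 carries a methyl group and a hydrogen and is doubly bonded to N6, which bears the formal positive charge; the terminal N8 bears the formal negative charge. In `CN(C)[C:3]#[C:1]C`, C3 carries the dimethylamino group, C1 carries a methyl group, and a triple bond joins the two. Each new bond links an end of the diazo unit to an end of the alkyne: C9 to C1, N8 to C3. N6 takes no new bond as drawn and stays between C9 and N8.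

In `CN(C)[C:3]1=[C:1](C)[C@@H:9](C)[N:6]=[N:8]1`, C9-N6 drops to a single bond and C1-C3 is a double bond in place of the triple bond, while N6-N8 is drawn double, as it is on the left. C9, C1, C3, N8 and N6 make up one ring of five atoms. C9 keeps its methyl group and its hydrogen, C1 keeps its methyl group, and C3 keeps its dimethylamino group. Both formal charges are gone from this structure.

The step drawn here, read from left to right, is a 1,3-dipolar cycloaddition of a diazo compound to an alkyne.

For what comes next, the setting, unless another is named: electronic energy, B3LYP-D3(BJ)/def2-SVP, the gas phase, with a barrier measured from the complex of the two partners. By bond order is meant the Wiberg bond order in the IAO basis.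

The atoms to watch are C9 with C1, and N8 with C3. 1% into the stretch of the path in which the bonds change, the electronic energy at B3LYP-D3(BJ)/def2-SVP in the gas phase stands at 13.5 kcal/mol above the complex of the two partners; C9-C1 is 2.57 Å long (bond order 0.06), N8-C3 is 2.70 Å long (0.05).

Where does the transition state lie on this stretch? The transition state is reached at 26% of the stretch of the path in which the bonds change.

How high does it stand? The calculation gives a 21.0 kcal/mol barrier in electronic energy above the complex of the two partners at B3LYP-D3(BJ)/def2-SVP in the gas phase, next to a 22.8 kcal/mol barrier in electronic energy above the complex of the two partners at ωB97M-V/def2-TZVP//B3LYP-D3(BJ)/def2-SVP in the gas phase.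

Is this transition state early or late? Early or late is judged here by the bond orders: on average the two forming bonds have come 25% of their way at the transition state (early under 40%, late over 60%), which makes it early; the place on the way, in per cent of the stretch, is a second measure.

The path has a single stage.

Then the bonds C9-C1 and N8-C3 come up again. 97% into the stretch of the path in which the bonds change, the electronic energy at B3LYP-D3(BJ)/def2-SVP in the gas phase stands at 41.6 kcal/mol below the complex of the two partners; C9-C1 is 1.52 Å long (bond order 0.99), N8-C3 is 1.57 Å long (0.95).

From the point at 97% of that stretch the energy has 11.2 kcal/mol yet to fall to the minimum at the product end of the path. For the whole step, the calculation arrives at a reaction energy that comes to -52.8 kcal/mol in electronic energy between the minima at the two ends of the path at B3LYP-D3(BJ)/def2-SVP in the gas phase.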